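I write the step down as drawn: `COC(OC)[C@@:8](C(C)C)([C:7](=[O:6])[O-:1])[N+:2](=O)[O-:3]>>COC(OC)[C:8](C(C)C)=[N+:2]([O-])[O-:3].[C:7](=[O:6])=[O:1]`. One bond has to break, C7-C8. No bond is drawn as forming. That is my list of bonds made and broken, and I commit to it.

Next I read the reactant, `COC(OC)[C@@:8](C(C)C)([C:7](=[O:6])[O-:1])[N+:2](=O)[O-:3]`. C8 carries four groups: the carboxylate carbon C7, the nitro nitrogen N2, an isopropyl group and a dimethoxymethyl group. No hydrogen sits on C8. C8 is a stereocentre in the reactant and carries no stereo mark in the product. C7 holds O6 and O1, and the minus charge of the carboxylate is drawn on O1. N2 carries a plus charge and O3 a minus charge. The reactant is an anion with one net negative charge.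

The step drawn here, read from left to right, is a loss of carbon dioxide from a nitroacetate anion.

Now the products. C7 goes to one product and C8 to the other. One is `[O:6]=[C:7]=[O:1]`, built from C7, O1 and O6. The other is `COC(OC)[C:8](C(C)C)=[N+:2]([O-])[O-:3]`, and it keeps the net negative charge. In it C8 has three groups left and a double bond to N2. So C8-N2 rises to a double bond, O1-C7 rises to a double bond, and the double bond from N2 to its unlabelled oxygen drops to a single bond. N2 then bears two oxygens, each drawn with a minus charge, and keeps its plus charge. The isopropyl group and the dimethoxymethyl group have no bond that changes.

The drawing stops here; the path comes from the calculation. The setting, unless another is named: electronic energy, B3LYP-D3(BJ)/ma-def2-SVP (with p functions on hydrogen), a conductor-like polarizable continuum model of water, with a barrier measured from the minimum at the reactant end of the path; the geometries were optimised in that medium too. Bond orders are Wiberg bond orders in the IAO basis.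

C7-C8 is the bond to watch. The point at 1% of the stretch of the path in which the bonds change has an electronic energy at B3LYP-D3(BJ)/ma-def2-SVP (with p functions on hydrogen) in a conductor-like polarizable continuum model of water of 2.1 kcal/mol above the minimum at the reactant end of the path, with 1.63 Å for C7-C8 (bond order 0.80). Along the path the bonds change in one stage.

I stay on this bond. Where along the stretch does C7-C8 reach the middle of its change? C7-C8 has made half of its change by 51% of the stretch of the path in which the bonds change.

And the transition state, where does it lie on the way? Judged by how far the bond change has come at the transition state, 68% (under 40% early, over 60% late), the transition state is late; the per cent of the stretch says where it lies on the way, which is another measure.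

I go back to C7-C8 now. The point at 64% of the stretch of the path in which the bonds change has an electronic energy at B3LYP-D3(BJ)/ma-def2-SVP (with p functions on hydrogen) in a conductor-like polarizable continuum model of water of 10.6 kcal/mol above the minimum at the reactant end of the path, with 2.22 Å for C7-C8 (bond order 0.27). The point at 64% of that stretch is not the path's end: its energy stands 8.2 kcal/mol above the minimum at the product end of the path. The step comes with a 2.4 kcal/mol reaction energy at B3LYP-D3(BJ)/ma-def2-SVP (with p functions on hydrogen) in a conductor-like polarizable continuum model of water, in electronic energy, between the minima at the two ends of the path.

How high is the climb from the reactant end of the path? The calculation gives a 10.6 kcal/mol barrier at B3LYP-D3(BJ)/ma-def2-SVP (with p functions on hydrogen) in a conductor-like polarizable continuum model of water, in electronic energy, above the minimum at the reactant end of the path. Beside it stands a 15.3 kcal/mol barrier at ωB97M-V/def2-TZVP//B3LYP-D3(BJ)/ma-def2-SVP (with p functions on hydrogen) in a conductor-like polarizable continuum model of water, in electronic energy, above the minimum at the reactant end of the path.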